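This case is a single rearrangement of one small molecule, and the discussion begins at the reactant end of the path, where every bond stands as drawn. The reaction is `O[C@@H:4]1[C:9](=[O:2])O[CH2:7]1>>O[C@@H:4]1[O:2][C@@:9]12O[CH2:7]2`. On the left, `[O:2]=[C:9]1O[CH2:7][C@@H:4]1O` is a four-membered ring made up of C4, C9, C7 and a ring oxygen. C4 carries a hydroxyl group and a hydrogen, C9 carries the doubly bonded O2, and C7 is a methylene carbon bonded to C4 and to the ring oxygen. On the right, `O[C@@H:4]1[O:2][C@:9]12[CH2:7]O2` holds two three-membered rings that share C9: one ring closes through O2 and C4, the other through the ring oxygen and C7. Comparing the two sides, C4-C7 breaks, C7-C9 forms as a new bond, C4-O2 forms as a new bond, and C9-O2 drops to a single bond. Two bonds form and one breaks, and the transition state has its reacting atoms in a ring of four atoms. Three things stay open from the drawings alone: the height of the path, the place of the transition state, and the sequence of the bond changes.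

For the energies, barriers are counted from the minimum at the reactant end of the path; unless something else is named they are given in electronic energy, in the gas phase, at B3LYP-D3(BJ)/def2-SVP. For the bonds, charges are IAO charges and bond orders are Wiberg bond orders in the IAO basis. The path has a single stage.

Three bonds are to be read at each point, C7-C9, C4-O2 and C4-C7, with C4 and C7 as the atoms that share the bond to be broken. 2% into the stretch of the path in which the bonds change, the electronic energy at B3LYP-D3(BJ)/def2-SVP in the gas phase stands at 20.2 kcal/mol above the minimum at the reactant end of the path; C7-C9 is 1.95 Å long (bond order 0.06), C4-O2 is 2.46 Å long (0.08), C4-C7 is 1.70 Å long (0.85). Do the bonds change together or one after the other? Along the path C4-C7 changes before C4-O2, and along the path C4-O2 lags behind C7-C9. The next atom to look at is C9, the partner of C7 in the new bond. 51% into the stretch of the path in which the bonds change, the electronic energy at B3LYP-D3(BJ)/def2-SVP in the gas phase stands at 67.4 kcal/mol above the minimum at the reactant end of the path; C7-C9 is 1.73 Å long (bond order 0.44), C4-O2 is 2.38 Å long (0.17), C4-C7 is 2.41 Å long (0.32). At 51% of that stretch the path is not yet at its end: the energy there lies 22.0 kcal/mol above the minimum at the product end of the path. The calculation gives a 45.4 kcal/mol reaction energy in electronic energy between the minima at the two ends of the path at B3LYP-D3(BJ)/def2-SVP in the gas phase.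

Where does the transition state lie? The transition state lies at 64% of the stretch of the path in which the bonds change. Judged by how far the bond changes have come at the transition state, 66% on average (under 40% early, over 60% late), the transition state is late; the per cent of the stretch says where it lies on the way, which is another measure. Which has come further at the transition state, C4-O2 or the two bonds at C7? At the transition state, C7-C9 is further along than C4-O2, and at the transition state, C4-C7 is further along than C4-O2. How high does the path reach? The climb comes out as a barrier in electronic energy above the minimum at the reactant end of the path at B3LYP-D3(BJ)/def2-SVP in the gas phase that comes to 82.5 kcal/mol. Beside it stands a barrier in electronic energy above the minimum at the reactant end of the path at ωB97M-V/def2-TZVP//B3LYP-D3(BJ)/def2-SVP in the gas phase that comes to 85.4 kcal/mol.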